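`C[Se@:2]([CH2:6][C:5](C1CCCC1)=[CH2:4])=[O:7]`

Take the two bonds at stake, C4-O7 and C6-Se2, and read them off the reaction as you see it drawn: `C[Se@:2]([CH2:6][C:5](C1CCCC1)=[CH2:4])=[O:7]>>C[Se:2][O:7][CH2:4][C:5](C1CCCC1)=[CH2:6]`. The step drawn here, read from left to right, is a [2,3]-sigmatropic rearrangement of an allylic sulfoxide or selenoxide (the Mislow-Evans type). What do you have on the left? A selenoxide: Se2 carries a methyl group, a double bond to O7 and a single bond to the methylene carbon C6. Where does C6 lead? To C5, which bears a cyclopentyl group and a double bond to the terminal methylene carbon C4. Se2 is drawn as a stereocentre on this side. And what do you have on the right? An allylic selenenate ester, with O7 standing between Se2 and the methylene carbon C4, and with C6 as the terminal methylene carbon. The right side shows no stereocentre at Se2. What sits at the two carbon ends of the allyl unit? You find two hydrogens on each of C4 and C6, and the cyclopentyl group stands on the carbon between them. Which bond is new on the product side? C4-O7 forms. Which one is gone? C6-Se2 breaks. And the remaining bonds of the drawing? Se2-O7 drops to a single bond, C4-C5 drops to a single bond, and C5-C6 rises to a double bond. The geometries come from B3LYP-D3(BJ)/def2-SVP and stay the same at both levels; all energies are electronic energies in the gas phase; reaction energies are differences between the reactant and the product, each at its lowest located minimum. This step's reaction energy reads -17.0 kcal/mol at B3LYP-D3(BJ)/def2-SVP and -10.2 kcal/mol at B3LYP-D3(BJ)/def2-TZVP: a shift of +6.8 kcal/mol. For this class (191 counted steps), the shift has its median at +11.6 kcal/mol; +6.4 kcal/mol to +13.1 kcal/mol holds eight of ten; this step is among those counted and lies inside that span. Given a further step of the class, add 11.6 kcal/mol to its reaction energy at B3LYP-D3(BJ)/def2-SVP to estimate the one at B3LYP-D3(BJ)/def2-TZVP; 5.2 kcal/mol is the margin, as far as that span reaches from the median; the margin is on the shift between the two levels alone, not on how accurate either level is. For this step the rule yields -17.0 kcal/mol plus 11.6 kcal/mol, that is -5.4 kcal/mol; at B3LYP-D3(BJ)/def2-TZVP the calculation gives -10.2 kcal/mol; the two values lie 4.8 kcal/mol apart, inside the margin; the rule aside, 6.8 kcal/mol separates the value at B3LYP-D3(BJ)/def2-SVP from the value at B3LYP-D3(BJ)/def2-TZVP.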